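Which bonds have to be made and broken in this reaction: `C[C:8](=[O:7])[C:9](c1cccnc1)=[C:10]=[O:2].CO[C:1]#[CH:4]>>CO[c:1]1[c:10](=[O:2])[c:9](-c2cccnc2)[c:8](C)[o:7][cH:4]1`?

Two bonds have to be made, O7-C4 and C10-C1. As drawn, from left to right, this step is a [4+2] cycloaddition of an alpha-oxoketene with an alkyne to a 4H-pyran-4-one.

Start with the left side. The ketene `C[C:8](=[O:7])[C:9](=[C:10]=[O:2])c1cccnc1` has C10 double-bonded to both O2 and C9. C9 carries a pyridine ring, attached through a ring carbon with one carbon between it and the nitrogen. C9 is also singly bonded to C8, the carbonyl carbon of an acetyl group, whose oxygen is O7 and whose methyl group stands on C8. The partner `[CH:4]#[C:1]OC` is methoxyethyne: C1 and C4 share a triple bond, C1 carries the methoxy group and C4 carries a hydrogen.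

On the right side stands `CO[c:1]1[cH:4][o:7][c:8](C)[c:9](-c2cccnc2)[c:10]1=[O:2]`, whose new ring has six members, one of them an oxygen. Round that ring run O7, C4, C1, C10, C9 and C8. O7-C4 joins the acetyl oxygen to the alkyne carbon bearing hydrogen, and C10-C1 joins the ketene carbon bearing O2 to the alkyne carbon bearing the methoxy group.

No atom leaves either partner, and no pair of bonded atoms comes apart completely. What is given up is multiple bonding. O7-C8 drops to a single bond, and C9-C10 drops to a single bond as well. C8-C9 rises to a double bond. C4-C1, triple on the left, is a double bond on the right. O7 is now the ring oxygen, bonded to C8 and C4, and O2 is the ketone oxygen outside the ring.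

By reaction energy is meant the difference between the separate, relaxed molecules of the two sides; all energies are electronic energies in the gas phase; both levels are run on one set of geometries, from B3LYP-D3(BJ)/def2-SVP.

This step's reaction energy is -68.1 kcal/mol at B3LYP-D3(BJ)/def2-SVP and -62.6 kcal/mol at ωB97M-V/def2-TZVP; that is a shift of +5.5 kcal/mol.

Over 277 counted steps of this class, the median shift is +6.0 kcal/mol and eight of ten fall between +4.5 kcal/mol and +7.2 kcal/mol; this step is among those counted and lies inside that span.

For a further step in this class, add 6.0 kcal/mol to its reaction energy at B3LYP-D3(BJ)/def2-SVP to estimate the one at ωB97M-V/def2-TZVP; 1.5 kcal/mol is the margin (how far that span reaches from its median); it is the shift's spread that the margin measures: how near either level comes to the true value is another matter.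

Worked on this step, -68.1 kcal/mol plus 6.0 kcal/mol makes -62.1 kcal/mol; at ωB97M-V/def2-TZVP the calculation gives -62.6 kcal/mol, 0.5 kcal/mol away, inside the margin.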